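Notes, starting at the reactant end of the path, with every bond still as drawn on the left-hand side. The step: `C1C[N+:5]([O-:8])=[CH:4]C1.C1COC([C:1]#[CH:6])O1>>C1C[N:5]2[O:8][CH:6]=[C:1](C3OCCO3)[C@H:4]2C1`. As drawn, from left to right, this step is a 1,3-dipolar cycloaddition of a nitrone to an alkyne.

Take the left partner, `C1C[N+:5]([O-:8])=[CH:4]C1`. It is a five-membered ring with N5 in it. C4 bears one hydrogen and is double-bonded to N5. N5 carries a formal plus charge, and O8, bonded to N5, carries a formal minus charge.

Now the right partner, `C1COC([C:1]#[CH:6])O1`. C6 is the terminal carbon of the triple bond and carries one hydrogen. C1 is the inner carbon, and it carries a five-membered ring with two oxygens, attached through the ring carbon that stands between those oxygens.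

The right-hand side of the step is `C1C[N:5]2[O:8][CH:6]=[C:1](C3OCCO3)[C@H:4]2C1`. Two bonds form: C4-C1 and O8-C6. A new five-membered ring closes, made of C4, N5, O8, C6 and C1, and it shares C4-N5 with the old ring. C4-N5 drops to a single bond. C1-C6 is a triple bond on the left and a double bond on the right, and the ring with the two oxygens stays on C1. The formal charges on N5 and O8 are gone on the right.

The drawing leaves open the energy along the way and the timing of the two new bonds, so on to the calculation. The setting, unless another is named: electronic energy, B3LYP-D3(BJ)/def2-SVP, the gas phase, with a barrier measured from the complex of the two partners. Charges are IAO charges and bond orders are Wiberg bond orders in the IAO basis.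

The atom pairs to watch are C4 with C1 and O8 with C6. Once 1% of the stretch of the path in which the bonds change lies behind, the electronic energy at B3LYP-D3(BJ)/def2-SVP in the gas phase has come to 6.4 kcal/mol above the complex of the two partners; C4-C1 measures 2.74 Å (bond order 0.05), O8-C6 measures 2.47 Å (0.07).

Where does the transition state lie? 43% of the stretch of the path in which the bonds change lies before the transition state.

How high does it stand? The saddle point comes out with a barrier that comes to 14.6 kcal/mol in electronic energy above the complex of the two partners at B3LYP-D3(BJ)/def2-SVP in the gas phase. Beside it stands a barrier that comes to 17.4 kcal/mol in electronic energy above the complex of the two partners at ωB97M-V/def2-TZVP//B3LYP-D3(BJ)/def2-SVP in the gas phase.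

Which of C4-C1 and O8-C6 has come further at the transition state? At the transition state, O8-C6 and C4-C1 are about equally far along.

And where does that put the transition state on the way from one side to the other? Early or late is judged here by the bond orders: on average the two forming bonds have come 31% of their way at the transition state (early under 40%, late over 60%), which makes it early; the place on the way, in per cent of the stretch, is a second measure.

Do C4-C1 and O8-C6 change together or one after the other? Along the path C4-C1 and O8-C6 change together. Along the path the bonds change in one stage.

At what place on the stretch is each new bond half changed? C4-C1 is half changed at 56% of the stretch of the path in which the bonds change, and O8-C6 is half changed at 57% of that stretch.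

C4-C1 and O8-C6 are the bonds to read once more. Once 100% of the stretch of the path in which the bonds change lies behind, the electronic energy at B3LYP-D3(BJ)/def2-SVP in the gas phase has come to 30.5 kcal/mol below the complex of the two partners; C4-C1 measures 1.61 Å (bond order 0.94), O8-C6 measures 1.40 Å (1.03).

The point at 100% of that stretch is not the path's end: its energy stands 12.8 kcal/mol above the minimum at the product end of the path. The calculation gives a reaction energy of -43.3 kcal/mol in electronic energy between the minima at the two ends of the path at B3LYP-D3(BJ)/def2-SVP in the gas phase.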